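In `CC[C:7](C)=[C:9]=O.CC(C)[CH:5]=[C:2]=O>>CC[C@:7]1(C)[C:9](=O)[C@H:5](C(C)C)[C:2]1=O` the bonds to make are C7-C2 and C9-C5, and the bonds that drop to a single bond are C7-C9 and C5-C2. As drawn, from left to right, this step is a [2+2] cycloaddition of two ketenes to a cyclobutane-1,3-dione.

The left-hand molecule, `CC[C:7](C)=[C:9]=O`, is ethyl methyl ketene. Its C7 bears an ethyl group and a methyl group and is double-bonded to C9, and C9 carries the oxygen. The right-hand molecule, `CC(C)[CH:5]=[C:2]=O`, is isopropyl ketene. Its C5 bears an isopropyl group and one hydrogen and is double-bonded to C2, and C2 carries the oxygen.

Both new bonds run between the two molecules. C7-C2 joins the carbon with the ethyl and methyl groups to the oxygen-bearing carbon of the isopropyl ketene. C9-C5 joins the oxygen-bearing carbon of the ethyl methyl ketene to the carbon with the isopropyl group. Each new bond pairs a substituted carbon with an oxygen-bearing carbon. C7 and C5 end up unbonded to each other, and the same is true of C9 and C2.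

No atom leaves either molecule, and the hydrogen on C5 stays there. The carbon-oxygen double bonds at C9 and C2 are drawn on both sides of the arrow.

New in `CC[C@:7]1(C)[C:9](=O)[C@H:5](C(C)C)[C:2]1=O` is a four-membered carbon ring, running C7, C9, C5, C2 and back to C7. The two ketone carbons, C9 and C2, stand on opposite corners of that ring. The other two corners hold the substituents: C7 has the ethyl and methyl groups, and C5 has the isopropyl group. The drawing marks a configuration at C7 and at C5.

Both barriers count from the separated molecules, at B3LYP-D3(BJ)/def2-SVP, with geometries and harmonic frequencies of that level, as ideal gases at 298.15 K and 1 atm each; in this class two molecules meet at the saddle point. From electronic to Gibbs free energy a barrier adds three changes: zero-point energy, thermal enthalpy, and entropy times minus the temperature. In electronic energy 11.6 kcal/mol, in free energy 25.2 kcal/mol: this reaction's correction comes to +13.6 kcal/mol. Two molecules become one unit at the saddle point, so free motion turns into vibration: the entropy term alone comes to +13.0 kcal/mol. 99 reactions of the class are counted: their median correction is +13.8 kcal/mol, and four of five run from +12.9 kcal/mol to +14.7 kcal/mol; here it lies inside that range. For a further reaction of the class: its electronic barrier plus 13.8 kcal/mol, margin 0.9 kcal/mol: enough in at least four of five counted reactions. Here: 11.6 kcal/mol plus 13.8 kcal/mol makes 25.4 kcal/mol, against 25.2 kcal/mol computed: 0.2 kcal/mol apart, inside the margin.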